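`Cl[C:3]1=[CH:9][CH:2]=[CH:8]C1.O=C[C:7](F)=[CH2:1]`

Student: This step has two molecules on one side and one on the other; how far, and which way, is its reaction energy corrected?

Tutor: Start with the ring of six reacting atoms, C3, C9, C2, C8, C7 and C1, in the reaction as drawn: `Cl[C:3]1=[CH:9][CH:2]=[CH:8]C1.O=C[C:7](F)=[CH2:1]>>O=C[C@@:7]1(F)[C@H:8]2C[C@:3](Cl)([CH:9]=[CH:2]2)[CH2:1]1`. The step drawn here, read from left to right, is a Diels-Alder reaction.

On the left stands the diene `Cl[C:3]1=[CH:9][CH:2]=[CH:8]C1`, a five-membered carbon ring closed by one methylene carbon. Its two double bonds are C3-C9 and C2-C8, joined by the single bond C9-C2, and a chlorine atom sits on C3. Beside it stands the dienophile `[CH2:1]=[C:7](F)C=O`, an aldehyde with a double bond between C1 and C7. C1 is a methylene end, and C7 carries a fluorine atom and the formyl group. On the right stands one bicyclic molecule, `O=C[C@:7]1(F)[CH2:1][C@@:3]2(Cl)[CH:9]=[CH:2][C@@H:8]1C2`, drawn with a defined configuration at C3, C7 and C8. Two bonds form, C3-C1 and C8-C7, and no bond breaks. C3-C9 drops to a single bond, as do C2-C8 and C1-C7, and C9-C2 rises to a double bond. The transition state is exo, with the formyl group as the reference group, and s-cis.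

Both reaction energies are taken between the separate, relaxed molecules of the two sides, the reactant side's energy being taken off the product side's; everything here is at B3LYP-D3(BJ)/def2-SVP in the gas phase, the geometries and harmonic frequencies too; throughout this class two molecules become one. In electronic energy the reaction energy is -29.7 kcal/mol, with zero-point energy -25.3 kcal/mol: this step's correction comes to +4.4 kcal/mol. The correction is a change in zero-point energy, the energy that every vibration keeps even at absolute zero: one molecule made from two has more vibrations than the two had together. Across all classes, over 22,029 computed steps in which two molecules become one (none larger than 28 non-hydrogen atoms), around a median of +4.5 kcal/mol, four in five of the corrections lie from +3.4 kcal/mol to +5.6 kcal/mol; for a step whose class is not counted, that gives: electronic reaction energy plus 4.5 kcal/mol, margin 1.1 kcal/mol. That count is mostly of cycloadditions, though, and a whole class of any kind can lie outside its margin. Set apart as this class, 4,083 counted steps show a median correction of +5.1 kcal/mol, with +3.6 kcal/mol to +5.6 kcal/mol for four in five; this step lies inside that range. With the class known, add 5.1 kcal/mol to a further step's electronic reaction energy to get the one with zero-point energy, with a margin of 1.5 kcal/mol, that range's farthest reach from its median; what the margin covers is the correction's spread, not the error of a reaction energy. Worked on this step, the rule by the count of molecules gives -25.2 kcal/mol; computed: -25.3 kcal/mol; 0.1 kcal/mol apart, inside the count's margin of 1.1 kcal/mol. By the class's rule the estimate is -29.7 kcal/mol plus 5.1 kcal/mol, or -24.6 kcal/mol: a gap of 0.7 kcal/mol to the computed -25.3 kcal/mol, inside that rule's margin of 1.5 kcal/mol; on this step the rule by the count of molecules is the closer of the two.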